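Which groups sit on the reacting atoms, as drawn? The reaction is `CN(C)/[CH:1]=[CH:7]/[CH:2]=[CH2:8].O=[N+]([O-])[CH:3]=[CH2:4]>>CN(C)[C@H:1]1[CH:7]=[CH:2][CH2:8][C@H:3]([N+](=O)[O-])[CH2:4]1`. The step drawn here, read from left to right, is a Diels-Alder reaction.

What are the two molecules on the left? One is a conjugated diene, a chain of four carbons in the order C1, C7, C2, C8, drawn with double bonds at C1-C7 and C2-C8. A dimethylamino group and one hydrogen sit on C1, and C8 is a methylene end. The other is nitroethene: C3 bears the nitro group and one hydrogen, and C4 is a methylene end.

Which bonds are new on the right? Two bonds form. C8-C3 joins the methylene end of the diene to the nitro-bearing carbon, and C1-C4 joins the amine-bearing carbon to the methylene end of nitroethene.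

Which bonds are gone? C1-C7 drops to a single bond, C2-C8 drops to a single bond, and C3-C4 drops to a single bond. C2-C7 rises to a double bond.

What is the product? It is a substituted cyclohexene with a six-membered ring of carbons. C1 and C3 are drawn as stereocentres with a defined configuration, and C4 is the methylene group between them.

The comparison is of electronic energies in the gas phase; reaction energies are differences between the separate, relaxed molecules of the two sides; both levels are run on one set of geometries, from B3LYP-D3(BJ)/def2-SVP. This step's reaction energy is -40.4 kcal/mol at B3LYP-D3(BJ)/def2-SVP and -32.2 kcal/mol at B3LYP-D3(BJ)/def2-TZVP: a shift of +8.2 kcal/mol. For this class (4,069 counted steps), the same change of level shifts the reaction energy by +7.6 kcal/mol in the median, by +5.0 kcal/mol to +8.9 kcal/mol in eight of ten; this step is among those counted and lies inside that span. On a further step of the class, the class's rule gives its reaction energy at B3LYP-D3(BJ)/def2-TZVP as the one at B3LYP-D3(BJ)/def2-SVP plus 7.6 kcal/mol, give or take 2.6 kcal/mol, as far as that span reaches from the median; that margin is on the change of level alone. Worked on this step, -40.4 kcal/mol plus 7.6 kcal/mol makes -32.8 kcal/mol; the value computed at B3LYP-D3(BJ)/def2-TZVP is -32.2 kcal/mol, 0.6 kcal/mol away, inside the margin. On the same geometries the more reliable ωB97M-V/def2-TZVP gives this step a reaction energy of -42.8 kcal/mol.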